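A: Take this step: `CC[C:1](c1n[nH]c2ccc(-c3ccccc3Cl)cc12)=[O:4].[RuH:3]<-1<-2<-3<-4<-56(<-[cH]7[c]5([cH]4[cH]3[c]1(C)[cH]72)C(C)C)<-[NH2:5]CC[N]6S(=O)(c1ccc(C)cc1)=O>>CC[C@H:1](c1n[nH]c2ccc(-c3ccccc3Cl)cc12)[OH:4].[Ru:3]<-1<-2<-3<-4<-56(<-[cH]7[c]5([cH]1[cH]2[c]3([cH]74)C)C(C)C)[NH:5]CC[N]6S(c1ccc(cc1)C)(=O)=O`. As drawn, C1-H3 and O4-H5 form, and Ru3-H3 and N5-H5 break.

B: What kind of step is that?

A: The drawing shows a transfer of two hydrogens, one from ruthenium and one from nitrogen, to a carbonyl group.

B: What sits on the metal?

A: At the start Ru3 bears cymene and a tosylated ethylenediamine. H3 sits on Ru3, H5 sits on N5, and N5 is bonded to Ru3. C1 carries O4, an ethyl group and an indazole ring with a chlorophenyl group.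

B: How do I read the drawing?

A: An arrow in the drawing shows a ligand atom that lends electrons to the metal, and neighbouring carbons with arrows are held side-on as one unit. The two drawn molecules make up one complex at the start and at the end.

B: Where does it belong in the chemistry?

A: This is a single step of the cycle, from a complex taken as already formed.

B: Which arrangement was taken?

A: The aromatic ring on C1 points away from the ring ligand of Ru3, and the opposite arrangement was not computed.

B: And the figures?

A: Both energies and geometries were taken from OrbMol v2, which is a neural network potential.

B: Now the forecast.

A: The forecaster had the structures, the type of step, the method and a remark on the start, and no number. The forecaster judged the metal electron-rich, with the ring ligand and the amido nitrogen both pushing density onto it, and took H3 for a good hydride donor. It reasoned that the tosyl group and coordination acidified N5-H5, which could then hold O4 by a hydrogen bond from the outset. It expected one concerted but asynchronous path, with the hydride leading and the proton lagging. It judged the electron-poor heteroaromatic ring a help to the carbonyl and the ethyl group a small hindrance, and it reasoned that the hydrogen bond made up for poorly rewarded charge separation, which led it to a modest barrier. For the energy change it weighed the lost carbonyl pi bond and the unsaturated amido product against the new bonds to hydrogen, and it expected a slightly uphill step. At the transition state it expected the hydride still far from C1 and Ru3-H3 only modestly stretched.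

B: And the calculation?

A: OrbMol v2 aims to copy ωB97M-V/def2-TZVPD; a small network taught at that level on like steps corrected its electronic energies.

B: What came out?

A: Counting starts at the starting form, in gas-phase electronic energy. The step takes a climb of 18.0 kcal/mol to the saddle point. The start is one located arrangement of the partners, in one conformer, which need not be the lowest.

B: On the barrier the forecaster gave 9.0 kcal/mol, which is 9.0 kcal/mol too low. And the balance of the step?

A: Counted from the start, the final form is 6.2 kcal/mol higher. The final form then faces 11.8 kcal/mol for the reverse step.

B: The guess of 4.0 kcal/mol for end minus start lay 2.2 kcal/mol too low. Electronic energies include no zero-point energy, and a hydrogen moves in this step. What does the saddle point look like?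

A: At the saddle point the hydride lies nearer to carbon than to the metal but still bridges both, and the proton is on the move. C1-H3 reads 1.21 Å at the top of the barrier. For C1-H3 in the transition state the forecast stood at 1.55 Å, 0.34 Å too long. At the top of the barrier Ru3-H3 measures 1.99 Å. On Ru3-H3 in the transition state the forecaster gave 1.76 Å, which is 0.23 Å too short.

B: And the proton?

A: N5-H5 is 1.14 Å at the top of the barrier. At the top of the barrier O4-H5 reads 1.39 Å. The angle N5-H5-O4 is 166° at the top of the barrier.

B: The rest of the geometry?

A: O4-C1 stands at 1.33 Å at the top of the barrier. Ru3-N5 comes to 2.10 Å at the top of the barrier. The angle Ru3-H3-C1 measures 154° at the top of the barrier. No bond lengths are given for the start and the end, as too few were checked.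

B: How sure is the path?

A: The path runs through to the alcohol, and it is less sure that no ion pair, with the hydride alone moved, lies on the way behind a saddle point of its own.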